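Take the step as drawn, `CS(=O)(=O)[N:8]=[N+:1]=[N-:6].C[C:5]#[C:3]c1ncco1>>CS(=O)(=O)[n:8]1[n:1][n:6][c:3](-c2ncco2)[c:5]1C`, and ask what sits on each reacting atom. N8 carries the sulfonyl group with its methyl, N6 is the free end of the azide, and N1 stands between them, with the formal plus charge on N1 and the formal minus charge on N6. On the alkyne, C5 carries a methyl group, and C3 carries a five-membered ring of three carbons, one nitrogen and one oxygen. Read from the two sides of the arrow, the new bonds are N8-C5 and N6-C3, and they close a new five-membered ring of N8, N1, N6, C3 and C5.

As drawn, from left to right, this step is a 1,3-dipolar cycloaddition of an azide to an alkyne.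

What has to be known before a barrier for this step can be quoted? To begin with, where its geometries come from. The saddle point and the minima on both sides were optimised at B3LYP-D3(BJ)/def2-SVP, and each other level named below is a single point on those geometries. That leaves three open questions. How high is the saddle point at the geometry's own level? What does each other level give for it? How far does each of those values stand from the reference?

Unless something else is named, an energy here is an electronic energy at B3LYP-D3(BJ)/def2-SVP in the gas phase and a barrier is counted from the complex of the two partners.

The calculation finds a barrier that comes to 21.5 kcal/mol above the complex of the two partners, in electronic energy at B3LYP-D3(BJ)/def2-SVP in the gas phase. Now the sceptic's next demand: leave out the dispersion term, and what comes back? On those same geometries the answer is a barrier that comes to 23.6 kcal/mol above the complex of the two partners, in electronic energy at B3LYP/def2-SVP//B3LYP-D3(BJ)/def2-SVP in the gas phase. A different name on the same basis set is the next test, and it brings a barrier that comes to 21.1 kcal/mol above the complex of the two partners, in electronic energy at PBE0-D3(BJ)/def2-SVP//B3LYP-D3(BJ)/def2-SVP in the gas phase. The next basis set under that name brings a barrier that comes to 22.5 kcal/mol above the complex of the two partners, in electronic energy at PBE0-D3(BJ)/def2-TZVP//B3LYP-D3(BJ)/def2-SVP in the gas phase. Two further names remain to be heard. Then comes a barrier that comes to 27.2 kcal/mol above the complex of the two partners, in electronic energy at M06-2X/def2-TZVP//B3LYP-D3(BJ)/def2-SVP in the gas phase. Last comes a barrier that comes to 24.7 kcal/mol above the complex of the two partners, in electronic energy at ωB97X-D/6-311+G(d,p)//B3LYP-D3(BJ)/def2-SVP in the gas phase.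

The far end of the path needs the same questioning: how much energy lies between the two minima, level by level? The geometry's own level yields a reaction energy of -61.8 kcal/mol between the minima at the two ends of the path, in electronic energy at B3LYP-D3(BJ)/def2-SVP in the gas phase. With the dispersion term left out, the answer on those same geometries is a reaction energy of -58.4 kcal/mol between the minima at the two ends of the path, in electronic energy at B3LYP/def2-SVP//B3LYP-D3(BJ)/def2-SVP in the gas phase. The next name brings a reaction energy of -71.2 kcal/mol between the minima at the two ends of the path, in electronic energy at PBE0-D3(BJ)/def2-SVP//B3LYP-D3(BJ)/def2-SVP in the gas phase, and its second basis set brings a reaction energy of -64.9 kcal/mol between the minima at the two ends of the path, in electronic energy at PBE0-D3(BJ)/def2-TZVP//B3LYP-D3(BJ)/def2-SVP in the gas phase. The remaining two names give a reaction energy of -59.4 kcal/mol between the minima at the two ends of the path, in electronic energy at M06-2X/def2-TZVP//B3LYP-D3(BJ)/def2-SVP in the gas phase and a reaction energy of -64.2 kcal/mol between the minima at the two ends of the path, in electronic energy at ωB97X-D/6-311+G(d,p)//B3LYP-D3(BJ)/def2-SVP in the gas phase.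

What, then, is the distance of each level from the reference, taken in the same order? The dispersion term has its own account: at B3LYP-D3(BJ)/def2-SVP, in electronic energy, the D3(BJ) dispersion term lowers the barrier, counted from the complex of the two partners, by 2.1 kcal/mol. Turning to the next name, with B3LYP-D3(BJ)/def2-SVP as the reference, PBE0-D3(BJ)/def2-SVP//B3LYP-D3(BJ)/def2-SVP moves the barrier, counted from the complex of the two partners, by no more than 0.4 kcal/mol, in electronic energy in the gas phase: the two values count as about the same. One name further on, with B3LYP-D3(BJ)/def2-SVP as the reference, M06-2X/def2-TZVP//B3LYP-D3(BJ)/def2-SVP gives a barrier, counted from the complex of the two partners, that is 5.7 kcal/mol higher, in electronic energy in the gas phase. And for the last of them, with B3LYP-D3(BJ)/def2-SVP as the reference, ωB97X-D/6-311+G(d,p)//B3LYP-D3(BJ)/def2-SVP gives a barrier, counted from the complex of the two partners, that is 3.2 kcal/mol higher, in electronic energy in the gas phase.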